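`Clc1cccc([C:4]#[N+:9][O-:8])c1.COC[C:7]#[CH:5]`

Start with the ring of five atoms in which the bonds change: C4, N9 and O8 come from one partner, C5 and C7 from the other. Here is the reaction as drawn: `Clc1cccc([C:4]#[N+:9][O-:8])c1.COC[C:7]#[CH:5]>>COC[c:7]1[o:8][n:9][c:4](-c2cccc(Cl)c2)[cH:5]1`. The step drawn here, read from left to right, is a 1,3-dipolar cycloaddition of a nitrile oxide to an alkyne.

Now read the drawing with me. On the left, C4 carries a benzene ring with a chlorine in the meta position, and a triple bond joins C4 to N9. N9 bears the formal plus charge, and O8, bonded to N9, bears the formal minus charge. In the alkyne, C7 carries the methoxymethyl group, and C5 is the terminal carbon with its one hydrogen. What must happen to reach the right-hand side? C4-C5 is a new bond, O8-C7 is a new bond, and these two bonds close the ring. You can also see that C4-N9 and C5-C7, each triple on the left, are drawn double on the right, while N9-O8 is drawn single on both sides. In the ring on the right, C5 keeps its hydrogen and stands between C4 and C7, and the two substituents stay on the carbons that brought them.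

You need two conventions for what comes next. Unless something else is named, an energy here is an electronic energy at B3LYP-D3(BJ)/def2-SVP in the gas phase and a barrier is counted from the complex of the two partners. Charges are IAO charges and bond orders are Wiberg bond orders in the IAO basis. The path has a single stage.

Let us walk along that path. How far apart do you find C4 and C5, and O8 and C7? Once 2% of the stretch of the path in which the bonds change lies behind, the electronic energy at B3LYP-D3(BJ)/def2-SVP in the gas phase has come to 10.5 kcal/mol above the complex of the two partners; C4-C5 measures 2.50 Å (bond order 0.07), O8-C7 measures 2.57 Å (0.06).

Where does the transition state lie? The two forming bonds have made 19% of their change in bond order at the transition state, on average: by that measure (under 40% early, over 60% late) it is early; where it lies on the way, in per cent of the stretch, is another measure. On that second measure, 23% of the stretch of the path in which the bonds change lies before the transition state.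

How high does that saddle point stand? In the calculation, the climb comes out as a barrier of 14.4 kcal/mol above the complex of the two partners, in electronic energy at B3LYP-D3(BJ)/def2-SVP in the gas phase. Beside it stands a barrier of 17.0 kcal/mol above the complex of the two partners, in electronic energy at ωB97M-V/def2-TZVP//B3LYP-D3(BJ)/def2-SVP in the gas phase.

Now go over the top and ask again: what do C4-C5 and O8-C7 measure on the other side? Once 76% of the stretch of the path in which the bonds change lies behind, the electronic energy at B3LYP-D3(BJ)/def2-SVP in the gas phase has come to 31.3 kcal/mol below the complex of the two partners; C4-C5 measures 1.56 Å (bond order 1.04), O8-C7 measures 1.81 Å (0.78).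

At 76% of that stretch the path is not yet at its end: the energy there lies 46.4 kcal/mol above the minimum at the product end of the path. The calculation gives a reaction energy of -77.7 kcal/mol between the minima at the two ends of the path, in electronic energy at B3LYP-D3(BJ)/def2-SVP in the gas phase.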